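`CC(C)(C)[N+:1](=[CH2:6])[O-:4].COC(=O)[CH:9]=[CH2:3]`

Five atoms make up the ring in which the bonds change, C6, N1 and O4 from one molecule and C9 and C3 from the other: `CC(C)(C)[N+:1](=[CH2:6])[O-:4].COC(=O)[CH:9]=[CH2:3]>>COC(=O)[C@@H:9]1[CH2:6][N:1](C(C)(C)C)[O:4][CH2:3]1`. The step drawn here, read from left to right, is a 1,3-dipolar cycloaddition of a nitrone to an alkene. The drawn structures show what has to happen within that ring. C6-C9 forms and O4-C3 forms, which closes the ring; C6-N1 drops to a single bond, and so does C9-C3. On the left N1 carries a formal positive charge and O4 a formal negative one; on the right both atoms are neutral. The tert-butyl group stands on N1 and the ester group on C9, each outside the ring. The saddle point treated here is exo, with the ester carbonyl group s-cis to the reacting C9-C3 double bond.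

What, then, is the height of that saddle point? Is it one number or several, and how far apart do they lie once the kind of energy and the standard state change? Unless the sentence names something else, read every energy as electronic energy at ωB97M-V/def2-TZVP on geometries from B3LYP-D3(BJ)/def2-SVP in the gas phase and every barrier as measured from the separated molecules. The calculation arrives at a barrier of 7.5 kcal/mol at ωB97M-V/def2-TZVP//B3LYP-D3(BJ)/def2-SVP in the gas phase, in electronic energy, above the separated molecules.

Zero-point energy is the vibrational energy that a molecule keeps even in its lowest quantum state. With that term in place, the step has a barrier of 9.3 kcal/mol at ωB97M-V/def2-TZVP//B3LYP-D3(BJ)/def2-SVP in the gas phase, in electronic energy with zero-point energy, above the separated molecules. At B3LYP-D3(BJ)/def2-SVP in the gas phase, electronic energy with zero-point energy in place of electronic energy raises the barrier, counted from the separated molecules, by 1.8 kcal/mol. Enthalpy is the next kind of energy, and here the step shows a barrier of 8.7 kcal/mol at ωB97M-V/def2-TZVP//B3LYP-D3(BJ)/def2-SVP in the gas phase, in enthalpy, above the separated molecules. At B3LYP-D3(BJ)/def2-SVP in the gas phase, enthalpy in place of electronic energy raises the barrier, counted from the separated molecules, by 1.2 kcal/mol.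

Free energy comes next, with a barrier of 22.3 kcal/mol at ωB97M-V/def2-TZVP//B3LYP-D3(BJ)/def2-SVP in the gas phase, in free energy (harmonic, 1 atm), above the separated molecules. At B3LYP-D3(BJ)/def2-SVP in the gas phase, free energy (harmonic, 1 atm) in place of electronic energy raises the barrier, counted from the separated molecules, by 14.8 kcal/mol. A different treatment of the low modes brings a barrier of 23.1 kcal/mol at ωB97M-V/def2-TZVP//B3LYP-D3(BJ)/def2-SVP in the gas phase, in free energy (low modes after Grimme, 1 atm), above the separated molecules. A change of standard state, with the low modes left harmonic, brings a barrier of 20.4 kcal/mol at ωB97M-V/def2-TZVP//B3LYP-D3(BJ)/def2-SVP in the gas phase, in free energy (harmonic, 1 M), above the separated molecules. The same change of standard state, with the low modes after Grimme, brings a barrier of 21.2 kcal/mol at ωB97M-V/def2-TZVP//B3LYP-D3(BJ)/def2-SVP in the gas phase, in free energy (low modes after Grimme, 1 M), above the separated molecules. Each of these numbers belongs to one and the same saddle point.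

Where does the path lead once that saddle point is passed? The step has a reaction energy of -24.7 kcal/mol at ωB97M-V/def2-TZVP//B3LYP-D3(BJ)/def2-SVP in the gas phase, in electronic energy, between the minima at the two ends of the path. The step also has a reaction energy of -19.0 kcal/mol at B3LYP-D3(BJ)/def2-SVP in the gas phase, in electronic energy, between the minima at the two ends of the path.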